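`COC(=O)[C:4](C(C)=O)=[N+:3]=[N-:1].C[C:6]#[C:8]c1ccoc1`

Let us start with what sits on the reacting atoms. C4 carries an ester group and an acetyl group and is tied to N3, with N1 at the end of the diazo group. Across from it, the alkyne has a methyl group on C6 and a furan ring on C8. On the board: `COC(=O)[C:4](C(C)=O)=[N+:3]=[N-:1].C[C:6]#[C:8]c1ccoc1>>COC(=O)[C@:4]1(C(C)=O)[N:3]=[N:1][C:6](C)=[C:8]1c1ccoc1`. Two bonds form, C4-C8 and N1-C6. The product as drawn has a five-membered ring.

The step drawn here, read from left to right, is a 1,3-dipolar cycloaddition of a diazo compound to an alkyne.

What height should we give this climb from the structures alone? The forecaster reasoned that the two carbonyl groups on C4 would make the dipole electron poor. The forecaster reasoned that the methyl group and the furan ring would donate enough for a reasonable polarity match. It reasoned that C4 would lose conjugation with both carbonyl groups as it pyramidalized. The forecaster argued that two substituted alkyne ends would make the approach to C8 demanding. The forecaster assumed that a stiff alkyne would be an intrinsically poor partner. The forecaster judged that these costs would keep the barrier up. The forecaster reasoned that two new sigma bonds would make the step clearly favourable. It expected the ring with its quaternary C4 to hold back part of that gain.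

Before anything goes on the board in kcal/mol, we agree on one convention: unless the sentence names something else, read every energy as electronic energy at ωB97M-V/def2-TZVP on geometries from B3LYP-D3(BJ)/def2-SVP in the gas phase and every barrier as measured from the separated molecules. The calculation finds a 24.4 kcal/mol barrier at ωB97M-V/def2-TZVP//B3LYP-D3(BJ)/def2-SVP in the gas phase, in electronic energy, above the separated molecules. On the height of the climb, the blind forecast of 26.0 kcal/mol for the barrier in electronic energy above the separated molecules at ωB97M-V/def2-TZVP//B3LYP-D3(BJ)/def2-SVP in the gas phase proved 1.6 kcal/mol too high, which counts as a hit.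

Now we ask where the count begins. The two partners also form a complex at the reactant end of the path, and that minimum is a starting point of its own. Counted from there, the same saddle point carries a 32.9 kcal/mol barrier at ωB97M-V/def2-TZVP//B3LYP-D3(BJ)/def2-SVP in the gas phase, in electronic energy, above the complex of the two partners. As for the gap between the two zeros, counted from the complex of the two partners the barrier in electronic energy at B3LYP-D3(BJ)/def2-SVP in the gas phase is 10.9 kcal/mol higher than counted from the separated molecules. Keep basis-set superposition in mind: with a double-zeta basis, partners that sit close use each other's basis functions, so the complex and the saddle point both come out a few kcal/mol too low relative to the separated molecules.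

Next we keep the geometries and change the method. On the geometries optimised at B3LYP-D3(BJ)/def2-SVP, the saddle point's and those of the minima on both sides, the barrier in electronic energy above the separated molecules in the gas phase comes to 18.3 kcal/mol at B3LYP-D3(BJ)/def2-SVP, 24.4 kcal/mol at M06-2X/6-311+G(d,p), 23.0 kcal/mol at M06-2X/6-31G(d), 21.4 kcal/mol at PBE0-D3(BJ)/def2-TZVP and 24.4 kcal/mol at ωB97M-V/def2-TZVP. Taking the comparisons one at a time, from B3LYP-D3(BJ)/def2-SVP to PBE0-D3(BJ)/def2-TZVP//B3LYP-D3(BJ)/def2-SVP the barrier, counted from the separated molecules, rises by 3.1 kcal/mol; both barriers are in electronic energy in the gas phase. Then, from B3LYP-D3(BJ)/def2-SVP to M06-2X/6-31G(d)//B3LYP-D3(BJ)/def2-SVP the barrier, counted from the separated molecules, rises by 4.7 kcal/mol; both barriers are in electronic energy in the gas phase. Likewise, from B3LYP-D3(BJ)/def2-SVP to M06-2X/6-311+G(d,p)//B3LYP-D3(BJ)/def2-SVP the barrier, counted from the separated molecules, rises by 6.1 kcal/mol; both barriers are in electronic energy in the gas phase.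

Last come the continuum media. The barrier, counted from the separated molecules, rises by 1.7 kcal/mol on the way from the gas phase into a conductor-like polarizable continuum model of acetonitrile, at B3LYP-D3(BJ)/def2-SVP, in electronic energy, and the barrier, counted from the separated molecules, rises by 1.7 kcal/mol on the way from the gas phase into the SMD (solvation model based on density) continuum model of acetonitrile, at B3LYP-D3(BJ)/def2-SVP, in electronic energy. The barrier, counted from the separated molecules, rises by 1.4 kcal/mol on the way from the gas phase into the SMD (solvation model based on density) continuum model of toluene, at B3LYP-D3(BJ)/def2-SVP, in electronic energy, and the barrier, counted from the separated molecules, moves by 1.0 kcal/mol on the way from the gas phase into a conductor-like polarizable continuum model of toluene, at B3LYP-D3(BJ)/def2-SVP, in electronic energy: the two values count as about the same.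

Where does the step lead? We also get a reaction energy of -29.3 kcal/mol at B3LYP-D3(BJ)/def2-SVP in the gas phase, in electronic energy, between the minima at the two ends of the path. The path closes with a reaction energy of -32.1 kcal/mol at ωB97M-V/def2-TZVP//B3LYP-D3(BJ)/def2-SVP in the gas phase, in electronic energy, between the minima at the two ends of the path. The calculation adds a reaction energy of -40.7 kcal/mol at ωB97M-V/def2-TZVP//B3LYP-D3(BJ)/def2-SVP in the gas phase, in electronic energy, between the separate, relaxed molecules of the two sides. The blind forecast of -37.0 kcal/mol for the reaction energy in electronic energy between the separate, relaxed molecules of the two sides at ωB97M-V/def2-TZVP//B3LYP-D3(BJ)/def2-SVP in the gas phase proved 3.7 kcal/mol too high.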